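Two bonds have to break in `COC(=O)Oc1ccccc1-[n:6]1[n:8][n:7][c:9](C)[n:4]1>>COC(=O)Oc1ccccc1[N-:6][N+:4]#[C:9]C.[N:8]#[N:7]`: C9-N7 and N6-N8. I read the left side first. The ring has five atoms: N6, N8, N7, C9 and N4. N6 carries the benzene ring, and C9 carries the methyl group. Now the right side. C9-N4 is drawn as a triple bond, and so is N8-N7, which has left as its own molecule. N6 bears a formal minus charge and N4 a formal plus charge.

The step drawn here, read from left to right, is a loss of dinitrogen from a 2-substituted tetrazole to a nitrile imine.

That settles the drawing. The saddle point and the minima on both sides were optimised at B3LYP-D3(BJ)/def2-SVP in the gas phase, and every other level here is a single point on those geometries. How high is this saddle point above the reactant? How far does that number differ from level to level? What does the whole step cost?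

I fix my convention now. Unless the sentence names something else, read every energy as electronic energy at B3LYP-D3(BJ)/def2-SVP in the gas phase and every barrier as measured from the reactant at its lowest located minimum.

I take the shifts one level at a time, and I start with the level whose name opens like that of the geometry's own. For this tetrazole, from B3LYP-D3(BJ)/def2-SVP to B3LYP/6-31G(d)//B3LYP-D3(BJ)/def2-SVP the barrier, counted from the reactant at its lowest located minimum, rises by 1.4 kcal/mol; both barriers are in electronic energy in the gas phase. Next I take a new name. For the same saddle point, from B3LYP-D3(BJ)/def2-SVP to M06-2X/6-311+G(d,p)//B3LYP-D3(BJ)/def2-SVP the barrier, counted from the reactant at its lowest located minimum, rises by 5.9 kcal/mol; both barriers are in electronic energy in the gas phase. Then another name, with its own basis set. Here from B3LYP-D3(BJ)/def2-SVP to PBE0-D3(BJ)/def2-TZVP//B3LYP-D3(BJ)/def2-SVP the barrier, counted from the reactant at its lowest located minimum, rises by 7.1 kcal/mol; both barriers are in electronic energy in the gas phase. Two levels remain, with one name and two basis sets. With the first basis set, from B3LYP-D3(BJ)/def2-SVP to ωB97X-D/6-311+G(d,p)//B3LYP-D3(BJ)/def2-SVP the barrier, counted from the reactant at its lowest located minimum, rises by 7.7 kcal/mol; both barriers are in electronic energy in the gas phase. With the second, from B3LYP-D3(BJ)/def2-SVP to ωB97X-D/def2-TZVP//B3LYP-D3(BJ)/def2-SVP the barrier, counted from the reactant at its lowest located minimum, rises by 8.5 kcal/mol; both barriers are in electronic energy in the gas phase.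

I have the shifts, so now I write down the barriers themselves, in the same order of levels.

Level after level on the same structures (the saddle point and the minima on both sides, from B3LYP-D3(BJ)/def2-SVP), the barrier in electronic energy above the reactant at its lowest located minimum in the gas phase reads 36.0 kcal/mol at B3LYP-D3(BJ)/def2-SVP, 37.4 kcal/mol at B3LYP/6-31G(d), 41.9 kcal/mol at M06-2X/6-311+G(d,p), 43.1 kcal/mol at PBE0-D3(BJ)/def2-TZVP, 43.7 kcal/mol at ωB97X-D/6-311+G(d,p) and 44.5 kcal/mol at ωB97X-D/def2-TZVP.

Now the cost of the whole step, in the same order. I begin with a reaction energy that comes to 19.0 kcal/mol between the separate, relaxed molecules of the two sides, in electronic energy at B3LYP-D3(BJ)/def2-SVP in the gas phase. Next stands a reaction energy that comes to 17.3 kcal/mol between the separate, relaxed molecules of the two sides, in electronic energy at B3LYP/6-31G(d)//B3LYP-D3(BJ)/def2-SVP in the gas phase. Beside it I place a reaction energy that comes to 17.3 kcal/mol between the separate, relaxed molecules of the two sides, in electronic energy at M06-2X/6-311+G(d,p)//B3LYP-D3(BJ)/def2-SVP in the gas phase. Then comes a reaction energy that comes to 24.8 kcal/mol between the separate, relaxed molecules of the two sides, in electronic energy at PBE0-D3(BJ)/def2-TZVP//B3LYP-D3(BJ)/def2-SVP in the gas phase. The pair with one name remains. Its first entry is a reaction energy that comes to 20.9 kcal/mol between the separate, relaxed molecules of the two sides, in electronic energy at ωB97X-D/6-311+G(d,p)//B3LYP-D3(BJ)/def2-SVP in the gas phase. Its second entry is a reaction energy that comes to 19.6 kcal/mol between the separate, relaxed molecules of the two sides, in electronic energy at ωB97X-D/def2-TZVP//B3LYP-D3(BJ)/def2-SVP in the gas phase.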